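`C[C:4]1=[CH:6][C@H:7](c2ncco2)[O:2]1>>C[C:4](/[CH:6]=[CH:7]\c1ncco1)=[O:2]`

`C[C:4]1=[CH:6][C@@H:7](F)[O:2]1>>C[C:4](/[CH:6]=[CH:7]\F)=[O:2]`

As drawn, from left to right, either reaction is a four-electron ring opening of a 2H-oxete.

The oxazol-2-yl member and the fluoro member share one ring type: each reactant is a four-membered ring of one oxygen and three carbons, with a methyl group on one of those carbons. In both, O2 is bonded to C4 and to C7. C4 carries the methyl group and a double bond to C6, and C6 is joined to C7 by a single bond. C7 is the saturated ring carbon, bearing one hydrogen and the varied group. The drawn change is the same in the two reactions. O2-C7 breaks, which opens the ring, and no bond forms between atoms that were apart. Of the bonds that remain, O2-C4 rises to a double bond, C6-C7 rises to a double bond, and C4-C6 drops to a single bond. The one difference lies on C7. In the oxazol-2-yl member, C7 carries a five-membered ring of oxygen, nitrogen and three carbons, attached through the carbon between the oxygen and the nitrogen. In the fluoro member, C7 carries a fluorine atom. C7 is itself an end of the bond that breaks, so the varied group stands directly on a reacting atom. Each product is an open-chain methyl ketone: C4 is its carbonyl carbon, O2 its carbonyl oxygen, and the varied group stays on C7, cis to C4 across C6-C7 as drawn.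

A barrier means, for both members, the height above the reactant at its lowest located minimum; the numbers compared are electronic energies at B3LYP-D3(BJ)/def2-SVP; the geometries come from the gas phase for both media; a gap is called only where it is larger than 1.0 kcal/mol.

For the oxazol-2-yl member the barrier in the gas phase is 25.6 kcal/mol, for the fluoro member it is 30.7 kcal/mol, a gap of 5.1 kcal/mol with the oxazol-2-yl member as the lower.

In a conductor-like polarizable continuum model of toluene the barrier is 24.7 kcal/mol for the oxazol-2-yl member and 29.9 kcal/mol for the fluoro member, a gap of 5.2 kcal/mol with the oxazol-2-yl member as the lower.

From the gas phase to the conductor-like model of toluene the oxazol-2-yl member's barrier moves by -0.9 kcal/mol and the fluoro member's by -0.8 kcal/mol; the gap between the two, counted as the fluoro member's barrier less the oxazol-2-yl member's, changes from +5.1 kcal/mol to +5.2 kcal/mol, by 0.1 kcal/mol.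

For the 368 pairs counted in this class, which 264 reactions make up, by size, the median move is 1.0 kcal/mol for a barrier and 0.2 kcal/mol for a gap, and eight gaps of ten move by 0.5 kcal/mol or less; where the gap is called in the gas phase, in 296 pairs, the order holds in the conductor-like model of toluene in 289, turns in none and is too close to call in 7; the count takes in this pair too.

When a further pair of the class is taken up, the gap in the gas phase stands for the gap in the conductor-like model of toluene, give or take 0.5 kcal/mol in eight cases of ten; against a gap's 0.2 kcal/mol, a barrier's own median move is 1.0 kcal/mol: twice as much or more; what is counted is what the change of medium does to a pair's gap, not the error of the continuum model.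

With 0.1 kcal/mol, the move of this pair's gap lies within the allowance of 0.5 kcal/mol; the pair's order holds: the oxazol-2-yl member has the lower barrier in the gas phase and in the conductor-like model of toluene.

How often such an estimate holds was counted on some computed cases of the class; for further cases it may hold less often.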